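`C[C@@H:4]1[C:8](=O)[NH:2][CH2:9]1`

Of the bonds C4-C8, C9-N2, C4-C9 and N2-C8, which have to be broken and which have to gain double-bond character in `C[C@@H:4]1[C:8](=O)[NH:2][CH2:9]1>>C[CH:4]=[CH2:9].O=[C:8]=[NH:2]`, and how is the barrier of that step corrected between two kinds of energy? A class here gathers steps in which the same bonds change; in this step a carbon-carbon bond breaks, a carbon-nitrogen bond breaks, a carbon-carbon single bond becomes a double bond and a carbon-nitrogen single bond becomes a double bond; its fellow members are steps that start from one molecule, from two public data sets, recomputed here. In the steps of one class the same bonds change and the same ones share an atom; the members have at most 9 non-hydrogen atoms.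

The reactant `C[C@H:4]1[CH2:9][NH:2][C:8]1=O` is a beta-lactam, a four-membered ring of C4, C8, N2 and C9. C8 is the carbonyl carbon of the amide group and bears the oxygen by a double bond. N2 bears one hydrogen, and C9 is a methylene group. C4 bears a methyl group and one hydrogen, and it is the one stereocentre of the molecule. C4-C8 breaks and C9-N2 breaks. These two ring bonds share no atom, so the ring is cut into two fragments, one holding C4 and C9, the other holding N2 and C8. At the saddle point the reacting atoms form a ring of four atoms. C4-C9 rises to a double bond in propene `[CH2:9]=[CH:4]C`, where C4 bears the methyl group and one hydrogen and is no longer a stereocentre, and C9 bears two hydrogens. N2-C8 rises to a double bond in isocyanic acid `[NH:2]=[C:8]=O`, where C8 bears two double bonds, one to N2 and one to the oxygen, and N2 bears its hydrogen.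

In this class one molecule passes through the saddle point; its barriers here are measured from the minimum at the reactant end of the path, at B3LYP-D3(BJ)/def2-SVP, gas phase, on that level's own geometries and harmonic frequencies. The zero-point energy is the vibrational energy left at absolute zero; the saddle point's share less the starting point's is added to the electronic barrier. For this step the calculation gives 53.5 kcal/mol in electronic energy and 50.5 kcal/mol with zero-point energy: its correction is -3.0 kcal/mol. 77 steps counted for the class: a median correction of -3.1 kcal/mol, four in five between -3.9 kcal/mol and -1.9 kcal/mol; this step's correction lies inside that range. A margin of 1.2 kcal/mol around the electronic barrier less 3.1 kcal/mol took in at least four in five of these steps: keep it for a further step. For this step the median correction gives 50.4 kcal/mol, the computed barrier 50.5 kcal/mol: a gap of 0.1 kcal/mol, inside the margin.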